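`[Pd:5](<-[C:2]1N(c2c(cc(cc2C)C)C)CCN1c1c(C)cc(cc1C)C)([C@H:1]([CH2:3]c1c(F)ccc(NC([C@H]2CCCc3c2cccc3)=O)c1)C(OC)=O)[Br:6]`

How high is the barrier for this palladium step? Here is the step, colleague, with the chain on the metal carrying a methyl ester at C1 and a fluorinated benzene ring at C3, and an amide on that ring leading to a fused ring system. `[Pd:5](<-[C:2]1N(c2c(cc(cc2C)C)C)CCN1c1c(C)cc(cc1C)C)([C@H:1]([CH2:3]c1c(F)ccc(NC([C@H]2CCCc3c2cccc3)=O)c1)C(OC)=O)[Br:6]>>[PdH:5]<-1(<-[C:2]2N(c3c(cc(C)cc3C)C)CCN2c2c(C)cc(C)cc2C)(<-[CH:3](=[CH:1]1C(OC)=O)c1c(F)ccc(c1)NC([C@H]1CCCc2c1cccc2)=O)[Br:6]` The step is the loss of a beta hydrogen from a palladium alkyl to the metal. An arrow in the drawing shows a ligand atom that lends electrons to the metal, and neighbouring carbons with arrows are held side-on as one unit. Energies and geometries come from OrbMol v2, a neural network potential. In the starting complex Pd5 bears a dimesityl imidazolidinylidene carbene and bromide. In the drawing Pd5-H3 forms while C3-H3 breaks; C3 joins Pd5 as part of the bound alkene. Though it is not drawn, at the start H3 and C3 are already held by Pd5, an agostic contact. On Pd5, C1 lies opposite C2 at the start and the former H3 opposite Br6 at the end; forms with the ligands rearranged were not computed.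

A blind forecast came first, and it saw the drawing, the type of step and a note on the start, and no number. The forecaster reasoned that the stretched C3-H3 bond already filled the open site opposite bromide, with H3 near the metal, and that much of the motion had therefore already happened. Only a small rotation and a slide of H3 onto Pd5 remained, which pointed to a low barrier. C1 sat opposite the strongly donating carbene, which weakened Pd5-C1 and favoured its turn into a side-on alkene, while H3 was headed opposite the weaker donor bromide, a good place for a hydride. The new alkene, conjugated with the ester and the fluoroaryl ring, was thought to accept back-donation from palladium and steady the product, while the mesityl groups still crowded the metal. Against this, a strong carbon-hydrogen bond and a carbon-palladium sigma bond were traded for a metal hydride and a pi bond, and the agostic hold was lost, which put the product slightly uphill. At the transition state the forecaster pictured H3 already near its final hydride position on Pd5 and the C3-H3 bond substantially broken.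

Now the calculation, beginning with the bond that breaks. C3-H3 runs from 1.22 Å before the step to 1.62 Å in the transition structure. The forecast of 1.40 Å for C3-H3 at the transition state lay 0.22 Å too short. Pd5-H3 is 1.56 Å at the transition state and 1.52 Å after the step. The guess for Pd5-H3 at the transition state, 1.62 Å, came out 0.06 Å too long. Pd5-C3 is 2.26 Å before the step and 2.21 Å at the transition state. Pd5-C1 goes from 2.05 Å before the step to 2.12 Å at the transition state and to 2.25 Å after the step. Before the step C1-C3 is 1.48 Å, at the saddle point 1.42 Å, after the step 1.37 Å. Pd5-Br6 measures 2.49 Å in the transition structure, against 2.44 Å before the step and 2.58 Å after the step. The bound alkene ends with its two groups on opposite sides of the double bond.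

The energies come next. OrbMol v2 aims to copy ωB97M-V/def2-TZVPD; a small network trained at this level on like steps corrected its electronic energies. Electronic energies hold no zero-point energy, and a hydrogen moves in this step. Barriers start from the first minimum, in gas-phase electronic energy. The step has to cross an activation barrier of 1.5 kcal/mol. The barrier belongs to one initial conformer. For the barrier the forecast was 4.0 kcal/mol, 2.5 kcal/mol too high. The step ends 5.8 kcal/mol below its start. For the end minus the start the forecast stood at 2.0 kcal/mol, 7.8 kcal/mol too high. One barrier of the step, forward or back, lies near the method's error.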